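`C[NH:1]C1CC1.[O:2]=[NH:7]`

At the saddle point of this step the reacting atoms N1, N7, O2 and H1 form a ring of four atoms. The amine `C[NH:1]C1CC1` brings N1, which carries a methyl group, a cyclopropyl group and H1, and `[NH:7]=[O:2]` brings N7 and O2, joined by a double bond.

What changes inside this ring? N1-N7 forms, O2-H1 forms, N1-H1 breaks, and N7-O2 drops to a single bond. The product is `C[N:1]([NH:7][OH:2])C1CC1`, with the former H1 bonded to O2 and N7 bonded to N1. The methyl and cyclopropyl groups stay on N1.

Where do the structures come from? The saddle point and the minima on both sides were optimised at B3LYP-D3(BJ)/def2-SVP, and every other level here is a single point on those structures. Two questions remain: how high does the saddle point stand at the level of its own geometry, and what number does each other level give for it?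

Start with the level of the geometry. Energies are given in electronic energy at B3LYP-D3(BJ)/def2-SVP in the gas phase, unless something else is named, and a barrier is counted from the separated molecules. The step has a barrier of 25.9 kcal/mol in electronic energy above the separated molecules at B3LYP-D3(BJ)/def2-SVP in the gas phase.

What does B3LYP/def2-SVP give for this saddle point? The single point there yields a barrier of 30.1 kcal/mol in electronic energy above the separated molecules at B3LYP/def2-SVP//B3LYP-D3(BJ)/def2-SVP in the gas phase. Going from B3LYP-D3(BJ)/def2-SVP to B3LYP/def2-SVP//B3LYP-D3(BJ)/def2-SVP, in electronic energy in the gas phase, raises the barrier, counted from the separated molecules, by 4.2 kcal/mol.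

And M06-2X/def2-TZVP, where both the functional and the basis set differ from those of the geometry's own level? This single point gives the step a barrier of 25.2 kcal/mol in electronic energy above the separated molecules at M06-2X/def2-TZVP//B3LYP-D3(BJ)/def2-SVP in the gas phase. Going from B3LYP-D3(BJ)/def2-SVP to M06-2X/def2-TZVP//B3LYP-D3(BJ)/def2-SVP, in electronic energy in the gas phase, moves the barrier, counted from the separated molecules, by 0.7 kcal/mol, which counts as about the same.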